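`O=[C:2]1[CH2:8][CH:5]=[CH:7][C@@H:6](Cc2ccccc2)[O:9]1>>O=[C:2]=[O:9].c1ccc(C/[CH:6]=[CH:7]/[CH:5]=[CH2:8])cc1`

`O=[C:2]1[CH2:8][CH:5]=[CH:7][C@H:6](C2CCCC2)[O:9]1>>O=[C:2]=[O:9].C1CCC(/[CH:6]=[CH:7]/[CH:5]=[CH2:8])C1`

The two reactions drawn here belong to one class: read from left to right, each is a retro-hetero-Diels-Alder loss of carbon dioxide from a 3,6-dihydro-2-pyranone to a diene.

In both the benzyl member and the cyclopentyl member the reacting part is the same six-membered ring. C2 carries the carbonyl oxygen and is bonded to O9 and to the methylene carbon C8. C8 is bonded to C5, C5 is double-bonded to C7, and C7 is bonded to C6, which closes the ring through O9. Two bonds break, C8-C2 and C6-O9, and no bond forms between atoms that were apart. Within the ring, C8-C5 rises to a double bond, C7-C6 rises to a double bond, C5-C7 drops to a single bond, and O9-C2 rises to a double bond. C2 and O9 leave with the carbonyl oxygen as carbon dioxide. The four carbons C8, C5, C7 and C6 stay joined as the diene chain. The one change between the members is the group on C6, an atom whose bond to O9 breaks. The benzyl member has a methylene there that carries a phenyl ring. The cyclopentyl member has a saturated five-membered carbon ring there, attached through one ring carbon. In each case that group stays on C6 in the diene product.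

No lower barrier is named where the two lie within 1.0 kcal/mol; a barrier means, for both members, the height above the reactant at its lowest located minimum; no structure is optimised anew for either level: the geometries are those of B3LYP-D3(BJ)/def2-SVP; the kind of energy and the medium stay the same throughout: electronic energy, in the gas phase.

For the benzyl member the barrier at B3LYP-D3(BJ)/def2-SVP is 39.7 kcal/mol, for the cyclopentyl member it is 36.9 kcal/mol; the gap is 2.8 kcal/mol, and the lower barrier is the cyclopentyl member's.

At ωB97M-V/def2-TZVP, the benzyl member has a barrier of 45.0 kcal/mol and the cyclopentyl member one of 42.5 kcal/mol: the cyclopentyl member has the lower barrier, by 2.5 kcal/mol.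

Going from B3LYP-D3(BJ)/def2-SVP to ωB97M-V/def2-TZVP, the barrier of the benzyl member moves by +5.3 kcal/mol, that of the cyclopentyl member by +5.6 kcal/mol; the gap between the two, counted as the cyclopentyl member's barrier less the benzyl member's, changes from -2.8 kcal/mol to -2.5 kcal/mol, by 0.3 kcal/mol.

For the 387 pairs counted in this class, which 306 reactions make up, barriers move by 5.7 kcal/mol in the median, gaps by 0.6 kcal/mol, each taken without its sign; in eight of ten pairs the gap moves by 1.3 kcal/mol at most; of the 267 pairs whose gap is called at B3LYP-D3(BJ)/def2-SVP, the order at ωB97M-V/def2-TZVP is the same in 226, the reverse in none and too close to call in 41; this pair is among those counted.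

Should a further pair of this class come up, the gap at B3LYP-D3(BJ)/def2-SVP carries over to ωB97M-V/def2-TZVP as it is, within 1.3 kcal/mol in eight cases of ten; the barriers themselves move at least twice as far: 5.7 kcal/mol in the median against 0.6 kcal/mol; none of these numbers says how accurate either level is.

For this pair the gap's move is 0.3 kcal/mol: within the 1.3 kcal/mol that covers eight cases of ten; the pair's order holds: the cyclopentyl member has the lower barrier at B3LYP-D3(BJ)/def2-SVP and at ωB97M-V/def2-TZVP.

How often such an estimate holds was counted on some computed cases of the class; for further cases it may hold less often.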